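What happens to the barrier and the transition state of this cycloaddition when the methoxy group on the furan ring is exchanged for a methylthio group? The methoxy member joins `CO[c:9]1[cH:3][cH:8][cH:5]o1` to `C/[CH:1]=[CH:6]\C#N`, and the methylthio member joins `CS[c:9]1[cH:3][cH:8][cH:5]o1` to the same alkene. In the five-membered ring, C9 and C5 are the two carbons bonded to the ring oxygen, and C3 and C8 link them, C3 on C9 and C8 on C5. C9 carries the group that varies, through an oxygen atom in one member and a sulfur atom in the other, and C5 carries a hydrogen. On the alkene, C1 carries a methyl group and C6 a cyano group. C9-C6 forms and C5-C1 forms, giving `CO[C@@:9]12[CH:3]=[CH:8][C@@H:5](O1)[C@@H:1](C)[C@H:6]2C#N` in the methoxy member and `CS[C@:9]12[CH:3]=[CH:8][C@H:5](O1)[C@H:1](C)[C@@H:6]2C#N` in the methylthio member. The varied group stands directly on an atom that gains a bond, and the partner of that atom, C6, holds the cyano group. In the same step C3-C8 rises to a double bond, while C9-C3 drops to a single bond, as do C8-C5 and C6-C1.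

Three things are open. How high is the barrier with each group? Of the two new bonds, which has come further at each transition state? Where does the step end in energy?

What follows is electronic energy at ωB97M-V/def2-TZVP on geometries from B3LYP-D3(BJ)/def2-SVP in the gas phase wherever nothing else is named, with each barrier counted from the separated molecules. Each member's transition state is the exo one; the endo paths are not compared here. Between the two groups, going from the methoxy member to the methylthio member raises the barrier in electronic energy above the separated molecules at ωB97M-V/def2-TZVP//B3LYP-D3(BJ)/def2-SVP in the gas phase by 3.1 kcal/mol, from 18.3 kcal/mol to 21.4 kcal/mol.

Now the transition states. Bond orders are Wiberg bond orders in the IAO basis, at B3LYP-D3(BJ)/def2-SVP. The group sits on C9, and the next bond to ask about is C9-C6, set beside C5-C1. At the transition state of the methoxy member, C9-C6 is less advanced than C5-C1, and C5-C1 is further along than C9-C6 at the transition state of the methylthio member. Next, how far have the bonds come and how evenly do they change? The two members are about the same in the mean share of their change in bond order that the two forming bonds have made, the share of its change in bond order that C9-C6 has made, the share of its change in bond order that C5-C1 has made and the synchronicity, all at the transition state. And the position of the saddle point along the path? The transition state is central in both members.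

Now the end of the step, where both products carry the bridging ring oxygen and the C3-C8 double bond. The reaction energy in electronic energy between the separate, relaxed molecules of the two sides at ωB97M-V/def2-TZVP//B3LYP-D3(BJ)/def2-SVP in the gas phase for the methylthio member, -10.8 kcal/mol, is higher than that for the methoxy member, -14.1 kcal/mol. One further pair of barriers comes from the geometry calculation itself. The barrier in electronic energy above the separated molecules at B3LYP-D3(BJ)/def2-SVP in the gas phase for the methylthio member, 15.5 kcal/mol, is higher than that for the methoxy member, 13.4 kcal/mol.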